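Notes to self on what "the barrier" of this cycloaddition means. Start from the drawings. The dipole `C=C[C:1]#[N+:6][O-:2]` carries a vinyl group on C1, and C1 is linked through N6 to the terminal oxygen O2. The alkene `O=[N+]([O-])/[CH:7]=[CH:3]/C1CC1` has a nitro group on C7 and a cyclopropyl group on C3. In the product `C=C[C:1]1=[N:6][O:2][C@H:3](C2CC2)[C@H:7]1[N+](=O)[O-]` the bonds C1-C7 and O2-C3 are new bonds, so a ring closes; the reacting atoms form a ring of five atoms at the transition state.

The forecaster reasoned that the nitro group should speed up the addition. It thought that the vinyl group and the trans-disubstituted alkene would add something back to the climb. For the reaction energy, the forecaster argued that trading two pi bonds for two sigma bonds should release a lot of energy. It expected the cost of closing the new ring and the lost conjugation to offset some of that release.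

Convention for these notes: unless something else is named, an energy here is an electronic energy at ωB97M-V/def2-TZVP on geometries from B3LYP-D3(BJ)/def2-SVP in the gas phase, and a barrier is counted from the separated molecules. The saddle point then stands at a 12.0 kcal/mol barrier in electronic energy above the separated molecules at ωB97M-V/def2-TZVP//B3LYP-D3(BJ)/def2-SVP in the gas phase. The blind forecast of 12.0 kcal/mol for the barrier in electronic energy above the separated molecules at ωB97M-V/def2-TZVP//B3LYP-D3(BJ)/def2-SVP in the gas phase is exactly the calculated value and counts as a hit. On the product side, the blind forecast of -41.0 kcal/mol for the reaction energy in electronic energy between the separate, relaxed molecules of the two sides at ωB97M-V/def2-TZVP//B3LYP-D3(BJ)/def2-SVP in the gas phase lies 6.6 kcal/mol over the calculated value.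

Now the kind of energy, one layer at a time. With vibrations in their ground state, going from electronic energy to electronic energy with zero-point energy at B3LYP-D3(BJ)/def2-SVP in the gas phase moves the barrier, counted from the separated molecules, by 0.8 kcal/mol, which counts as about the same. The enthalpy of activation is the difference in enthalpy between the transition state and the starting molecules, thermal terms included. For that quantity, going from electronic energy to enthalpy at B3LYP-D3(BJ)/def2-SVP in the gas phase moves the barrier, counted from the separated molecules, by 0.3 kcal/mol, which counts as about the same. Next layer: going from electronic energy to free energy (harmonic, 1 atm) at B3LYP-D3(BJ)/def2-SVP in the gas phase raises the barrier, counted from the separated molecules, by 13.7 kcal/mol. With the low modes treated separately the calculation has a 26.3 kcal/mol barrier in free energy (low modes after Grimme, 1 atm) above the separated molecules at ωB97M-V/def2-TZVP//B3LYP-D3(BJ)/def2-SVP in the gas phase. Changing the standard state leaves a 24.4 kcal/mol barrier in free energy (low modes after Grimme, 1 M) above the separated molecules at ωB97M-V/def2-TZVP//B3LYP-D3(BJ)/def2-SVP in the gas phase.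

Then the level of theory, geometries untouched: keeping the structures of the saddle point and of the minima on both sides as B3LYP-D3(BJ)/def2-SVP gave them, the barrier in electronic energy above the separated molecules in the gas phase is 7.3 kcal/mol at B3LYP-D3(BJ)/def2-SVP, 11.3 kcal/mol at B3LYP-D3(BJ)/def2-TZVP, 10.8 kcal/mol at M06-2X/6-31G(d), 10.9 kcal/mol at PBE0-D3(BJ)/def2-TZVP and 12.0 kcal/mol at ωB97M-V/def2-TZVP. Basis set alone: set against B3LYP-D3(BJ)/def2-SVP, B3LYP-D3(BJ)/def2-TZVP//B3LYP-D3(BJ)/def2-SVP raises the barrier, counted from the separated molecules, by 4.0 kcal/mol, both in electronic energy in the gas phase.

Finally the medium. For acetonitrile, going from the gas phase to the SMD (solvation model based on density) continuum model of acetonitrile at B3LYP-D3(BJ)/def2-SVP, in electronic energy, raises the barrier, counted from the separated molecules, by 3.0 kcal/mol. For toluene, going from the gas phase to the SMD (solvation model based on density) continuum model of toluene at B3LYP-D3(BJ)/def2-SVP, in electronic energy, raises the barrier, counted from the separated molecules, by 2.7 kcal/mol.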